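One step between two small molecules is discussed here, and the account is restricted to what its structures and its calculated path show. The reaction as drawn is `c1ccc(C[NH2+:1][BH3-:3])cc1.FC[CH:7]=[O:8]>>c1ccc(C[NH:1][BH2:3])cc1.FC[CH2:7][OH:8]`. In the molecule that holds boron, N1 carries a benzyl group, the hydrogen H1, a second hydrogen that stays in place, and B3. The benzene ring stands one methylene group away from N1. The formal charges are plus on N1 and minus on B3, and B3 carries H3 and two further hydrogens. In the other molecule, C7 is the carbon of an aldehyde group: it is doubly bonded to O8, carries one hydrogen and is joined to a fluoromethyl group, with the fluorine on the carbon next to C7.

Reading across the arrow, H1 leaves N1 and ends on O8, and H3 leaves B3 and ends on C7. Two bonds break, H1-N1 and B3-H3, and two form, H1-O8 and H3-C7. C7-O8 drops to a single bond. B3 and N1 stay joined, and neither carries a formal charge on the right-hand side, where the other molecule has become an alcohol with its fluorine in place. The step drawn here, read from left to right, is a transfer of two hydrogens from an amine borane to a carbonyl group.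

The drawing leaves open how high the path climbs and how the saddle point is placed, and these matters are taken in turn, from the reactant end onward. Unless something else is named, barriers are counted from the complex of the two partners and given in electronic energy, in the gas phase, at B3LYP-D3(BJ)/def2-SVP. Bond orders are Wiberg bond orders in the IAO basis.

The four bonds to read are B3-H3 and H3-C7 around H3, and H1-N1 and H1-O8 around H1. In the calculation, once 26% of the stretch of the path in which the bonds change lies behind, the electronic energy at B3LYP-D3(BJ)/def2-SVP in the gas phase has come to 7.2 kcal/mol above the complex of the two partners; H1-O8 measures 1.61 Å (bond order 0.13), H3-C7 measures 1.63 Å (0.21), H1-N1 measures 1.05 Å (0.76), B3-H3 measures 1.27 Å (0.72).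

Where on this stretch does the transition state lie? 42% of the stretch of the path in which the bonds change lies before the transition state. How high does that saddle point stand? The calculation assigns it a barrier of 8.8 kcal/mol above the complex of the two partners, in electronic energy at B3LYP-D3(BJ)/def2-SVP in the gas phase. Beside it stands a barrier of 12.4 kcal/mol above the complex of the two partners, in electronic energy at ωB97M-V/def2-TZVP//B3LYP-D3(BJ)/def2-SVP in the gas phase. How is the saddle point to be classed, judged by the bond orders? Early or late is judged here by the bond orders: on average the four forming and breaking bonds have come 37% of their way at the transition state (early under 40%, late over 60%), which makes it early; the place on the way, in per cent of the stretch, is a second measure. Along the path the bonds change in one stage.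

The atoms to look at next are again H1 and H3, each with its old and its new partner. Then, once 76% of the stretch of the path in which the bonds change lies behind, the electronic energy at B3LYP-D3(BJ)/def2-SVP in the gas phase has come to 6.5 kcal/mol below the complex of the two partners; H1-O8 measures 0.99 Å (bond order 0.74), H3-C7 measures 1.12 Å (0.83), H1-N1 measures 1.68 Å (0.13), B3-H3 measures 1.74 Å (0.11).

From the point at 76% of that stretch the energy has 9.8 kcal/mol yet to fall to the minimum at the product end of the path. The calculation gives a -16.3 kcal/mol reaction energy between the minima at the two ends of the path, in electronic energy at B3LYP-D3(BJ)/def2-SVP in the gas phase.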